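`C[BH-:9](C)[N+:3](c1ccc(F)cc1)=[CH2:7]`

H9-C7 has to form and B9-H9 has to break, and I write the step out to see both: `C[BH-:9](C)[N+:3](c1ccc(F)cc1)=[CH2:7]>>C[B:9](C)[N:3](c1ccc(F)cc1)[CH3:7]`. The step drawn here, read from left to right, is a hydride shift from boron to carbon in the Lewis adduct of a borane and an imine. The step starts from the Lewis adduct of the borane and the imine, and the B-N bond stays; the saddle point and the path are computed here for that adduct alone, in the gas phase.

Now I read the left side atom by atom. B9 carries two methyl groups and H9, and it has a formal negative charge. N3 has a formal positive charge. It carries a phenyl ring with fluorine para to it, and it is bonded to B9 and to C7. C7 is a methylene end, double-bonded to N3. Now the right side. B9 carries its two methyl groups and N3, with no formal charge left. N3 is neutral as well. C7 has become a methyl group on N3, and H9 is one of its three hydrogens. C7-N3 drops to a single bond. The fluorophenyl ring is the same on both sides, and so are the methyl groups on B9. B9 and C7 are both bonded to N3, so H9 travels between two neighbours of one atom. That is what I can read off the drawing. I commit to it. H9 is the atom to follow.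

Now I need a scale for the numbers. In what comes, energies are given in electronic energy at B3LYP-D3(BJ)/def2-SVP in the gas phase and a barrier is counted from the minimum at the reactant end of the path, unless something else is named. For the bonds, bond orders are Wiberg bond orders in the IAO basis. I start the walk at the reactant end, with H9 on B9. Where does the transition state lie? The transition state lies at 21% of the stretch of the path in which the bonds change. At that spot I look at the two bonds on H9, H9-C7 and B9-H9. 21% into the stretch of the path in which the bonds change, the electronic energy at B3LYP-D3(BJ)/def2-SVP in the gas phase stands at 23.7 kcal/mol above the minimum at the reactant end of the path; H9-C7 is 1.93 Å long (bond order 0.10), B9-H9 is 1.26 Å long (0.78). How high is this saddle point? I note a barrier of 23.7 kcal/mol at B3LYP-D3(BJ)/def2-SVP in the gas phase, in electronic energy, above the minimum at the reactant end of the path. Beside it I put a barrier of 24.4 kcal/mol at ωB97M-V/def2-TZVP//B3LYP-D3(BJ)/def2-SVP in the gas phase, in electronic energy, above the minimum at the reactant end of the path. How far have the bond changes come at the transition state? Judged by how far the bond changes have come at the transition state, 14% on average (under 40% early, over 60% late), the transition state is early; the per cent of the stretch says where it lies on the way, which is another measure. I take that and go on. The path runs in one stage. I stay with H9 past the saddle point. My next stop is again H9-C7 and B9-H9, the two bonds I opened with. 75% into the stretch of the path in which the bonds change, the electronic energy at B3LYP-D3(BJ)/def2-SVP in the gas phase stands at 0.9 kcal/mol below the minimum at the reactant end of the path; H9-C7 is 1.15 Å long (bond order 0.76), B9-H9 is 1.67 Å long (0.14). From the point at 75% of that stretch the energy has 38.0 kcal/mol yet to fall to the minimum at the product end of the path. The calculation gives a -38.9 kcal/mol reaction energy at B3LYP-D3(BJ)/def2-SVP in the gas phase, in electronic energy, between the minima at the two ends of the path.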